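Two molecules are on the board, and we read them slowly: `CC(=O)[C:7]#[CH:4].C[S:3][OH:8]>>CC(=O)[C:7](=[CH2:4])[S@@:3](C)=[O:8]`. On the left, the alkyne has a terminal carbon, C4, which carries one hydrogen of its own, and an inner carbon, C7, which carries the acetyl group. In the other partner, S3 carries a methyl group and is joined to O8, and O8 holds H8. That hydrogen is the only one on an atom other than carbon in either molecule. On the right of the arrow, C7 carries both the acetyl group and the sulfur, C4 has become a methylene end with the former H8 as its second hydrogen, and the methyl group stays on S3, which also bears O8 as a double-bonded oxygen.

As drawn, from left to right, this step is a syn addition of a sulfenic acid to an alkyne over five centres, giving the vinyl sulfoxide.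

Two bonds form and one breaks: C4-H8 and C7-S3 form, O8-H8 breaks. C4-C7 is drawn triple on the left and double on the right. So H8 ends up on C4 in place of O8, and S3 ends up joined to C7. Several things are open: where the saddle point lies, how high it stands, and how the three bonds go relative to one another. We hold these open until the path reaches them.

To talk about energies we need a common footing: the level is B3LYP-D3(BJ)/def2-SVP in the gas phase, the energies are given in electronic energy and a barrier is counted from the complex of the two partners, unless something else is named. For the bonds we need one too: by bond order is meant the Wiberg bond order in the IAO basis, by charge the IAO charge.

Now we walk the path from the reactant end. In the calculation we watch the atoms H8, O8 and C4, and the pair C7 and S3: at 25% of the stretch of the path in which the bonds change, the electronic energy at B3LYP-D3(BJ)/def2-SVP in the gas phase is 7.8 kcal/mol above the complex of the two partners, with C4-H8 at 1.92 Å (bond order 0.08), C7-S3 at 2.55 Å (0.19), O8-H8 at 1.00 Å (0.78).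

Where does the transition state lie? The transition state is reached at 50% of the stretch of the path in which the bonds change. How high does it stand? The climb to it comes out as a barrier of 9.3 kcal/mol at B3LYP-D3(BJ)/def2-SVP in the gas phase, in electronic energy, above the complex of the two partners. Beside it stands a barrier of 11.9 kcal/mol at ωB97M-V/def2-TZVP//B3LYP-D3(BJ)/def2-SVP in the gas phase, in electronic energy, above the complex of the two partners.

How far have the three bonds come at that point? At the transition state the three forming and breaking bonds stand, on average, at 27% of their change in bond order; under 40% counts as early and over 60% as late, so it is early; the per cent of the stretch measures something else, the place on the way. Which of the two new bonds, C7-S3 or C4-H8, has come further there? C7-S3 is further along than C4-H8 at the transition state. And where does O8-H8 stand against C7-S3? At the transition state, O8-H8 is less advanced than C7-S3. Do C4-H8 and O8-H8 change together, or one after the other? Along the path C4-H8 and O8-H8 change together.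

Past the saddle point we look again at H8, C4 and S3: at 96% of the stretch of the path in which the bonds change, the electronic energy at B3LYP-D3(BJ)/def2-SVP in the gas phase is 14.7 kcal/mol below the complex of the two partners, with C4-H8 at 1.11 Å (bond order 0.86), C7-S3 at 1.98 Å (0.77), O8-H8 at 1.86 Å (0.07). The point at 96% of that stretch is not the path's end: its energy stands 7.1 kcal/mol above the minimum at the product end of the path. The calculation gives a reaction energy of -21.8 kcal/mol at B3LYP-D3(BJ)/def2-SVP in the gas phase, in electronic energy, between the minima at the two ends of the path. Oxidised sulfur needs a larger basis than def2-SVP. This step's reaction energy is better taken from ωB97M-V/def2-TZVP, which on the same geometries gives -29.2 kcal/mol.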